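Which groups sit at the reacting atoms of `CC(C)C[C:4]#[CH:7].C[S:2][OH:8]>>CC(C)C/[CH:4]=[CH:7]/[S@@:2](C)=[O:8]`? On the alkyne, C4 carries an isobutyl group through its methylene carbon, and C7 carries one hydrogen. In the sulfenic acid, S2 carries a methyl group and O8, and O8 carries H8. As drawn, from left to right, this step is a syn addition of a sulfenic acid to an alkyne over five centres, giving the vinyl sulfoxide. Which bonds change, then? You break the O8-H8 bond, and you form two new bonds: C4-H8 and C7-S2. What is new in the product? C4 now bears the former H8 beside the isobutyl group, and C7 bears S2 beside its hydrogen. The carbon-carbon triple bond has become a double bond, and the S2-O8 single bond has become a double bond. S2 now has three partners, the methyl group, C7 and O8, and O8 has no hydrogen left. Counted from the separated molecules: electronic energies, gas phase, geometries from B3LYP-D3(BJ)/def2-SVP throughout. Between B3LYP-D3(BJ)/def2-SVP and ωB97M-V/def2-TZVP this step's barrier moves by +5.6 kcal/mol: from 10.6 kcal/mol to 16.2 kcal/mol. In its class 338 steps are computed alike, median move +6.1 kcal/mol; eight of ten moves range from +5.4 kcal/mol to +6.8 kcal/mol: this step lies inside that span. The ωB97M-V/def2-TZVP barrier of a next step computed alike is estimated from its B3LYP-D3(BJ)/def2-SVP barrier by adding the class's median, and 0.7 kcal/mol is the allowance: it held in eight of ten or more of these steps. This step itself: 10.6 kcal/mol at B3LYP-D3(BJ)/def2-SVP against 16.2 kcal/mol at ωB97M-V/def2-TZVP, 5.6 kcal/mol apart; with the median added 16.7 kcal/mol, 0.5 kcal/mol apart: within the allowance. The 338 steps counted include this step.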